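Notes to self on this step: `COC[C:8]#[N+:7][S-:9].COC(=O)[C:2]#[C:3]C(F)(F)F>>COC[c:8]1[n:7][s:9][c:2](C(=O)OC)[c:3]1C(F)(F)F`.

The forecaster thought first of the carbon-carbon triple bond and its two substituents. The forecaster reasoned that the trifluoromethyl group on C3 and the ester group on C2 would both pull strongly on electrons and would leave the lowest unoccupied orbital low-lying.

As drawn, from left to right, this step is a 1,3-dipolar cycloaddition of a nitrile sulfide to an alkyne.

Partner A is `COC[C:8]#[N+:7][S-:9]`, which bears N7, C8 and S9, and partner B is `COC(=O)[C:2]#[C:3]C(F)(F)F`, which bears C2 and C3.

Reading the drawing: the chain in partner A runs C8, N7, S9, with N7 in the middle, a formal plus charge on N7 and a formal minus charge on S9. C8 carries the methoxymethyl group. In partner B, C2 bears the ester group and C3 bears the trifluoromethyl group. The labels pair C8 with C3 and S9 with C2, so two new bonds form, C8-C3 and S9-C2. The product, `COCc1nsc(C(=O)OC)c1C(F)(F)F`, is a five-membered ring made of one nitrogen, one sulfur and three carbons.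

The forecaster judged that the methoxymethyl group would be a weak donor and would keep the highest occupied orbital of partner A reasonably high. It reasoned that electron flow from partner A into partner B should then govern the interaction and make the addition fast. The forecaster also thought that the large, polarizable sulfur and an easily bent dipole would add to that reactivity. From these points one would expect a low barrier on the electronic surface.

The forecaster reasoned that C3 would be the most electrophilic site and that C8-C3 should be the closer contact at the saddle point. The forecaster expected a longer forming distance for S9-C2 because of the size of sulfur. The forecaster concluded that a low barrier and a strongly exothermic ring closure should place the transition state early on the path, with the reactants still only loosely engaged.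

Now to the calculation. Energies are given in electronic energy at M06-2X/def2-TZVP//B3LYP-D3(BJ)/def2-SVP in the gas phase, unless something else is named, and a barrier is counted from the separated molecules. The path runs in one stage.

How high is the climb to the saddle point? With the saddle point and the minima on both sides kept as optimised at B3LYP-D3(BJ)/def2-SVP, the barrier in electronic energy above the separated molecules in the gas phase comes to 7.3 kcal/mol at B3LYP/6-31G(d), 3.5 kcal/mol at ωB97M-V/def2-TZVP and 4.8 kcal/mol at M06-2X/def2-TZVP. The blind forecast of 9.5 kcal/mol for the barrier in electronic energy above the separated molecules at M06-2X/def2-TZVP//B3LYP-D3(BJ)/def2-SVP in the gas phase was 4.7 kcal/mol too high.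

For the whole step, the calculation has a reaction energy of -89.0 kcal/mol in electronic energy between the separate, relaxed molecules of the two sides at M06-2X/def2-TZVP//B3LYP-D3(BJ)/def2-SVP in the gas phase.

What does reaching the saddle point cost each molecule? The electronic distortion energy of partner A at B3LYP-D3(BJ)/def2-SVP in the gas phase, 8.6 kcal/mol, and that of partner B, 8.7 kcal/mol, are about the same. Set against that distortion stands an electronic interaction energy of -18.9 kcal/mol between the two distorted partners at the transition state at B3LYP-D3(BJ)/def2-SVP in the gas phase.

Next, the frontier orbitals. Partner A has the HOMO of partner A at -5.9 eV at B3LYP-D3(BJ)/def2-SVP and the LUMO of partner A at -0.8 eV at B3LYP-D3(BJ)/def2-SVP. Partner B has the HOMO of partner B at -8.4 eV at B3LYP-D3(BJ)/def2-SVP and the LUMO of partner B at -2.1 eV at B3LYP-D3(BJ)/def2-SVP. Pairing them off across the two molecules, the gap from the HOMO of partner B to the LUMO of partner A at B3LYP-D3(BJ)/def2-SVP, 7.6 eV, is larger than the gap from the HOMO of partner A to the LUMO of partner B at B3LYP-D3(BJ)/def2-SVP, 3.8 eV.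

Does charge move on the way up? The bond orders are of Wiberg's kind, in the IAO basis and the charges are IAO charges, at B3LYP-D3(BJ)/def2-SVP. Partner A has given up 0.16 e of charge at the transition state, and partner B has taken up 0.16 e of charge at the transition state. On the sulfur end there is a charge of -0.12 e on S9 at the reactant end of the path, and then a charge of 0.07 e on S9 at the transition state. On the carbon that meets C8 there is a charge of -0.08 e on C3 at the reactant end of the path, and then a charge of -0.13 e on C3 at the transition state.

Now the geometry of the saddle point. The optimised structure has C8-C3 measuring 2.35 Å. The forecast of 2.20 Å for C8-C3 was 0.15 Å too short, which counts as a hit. The sulfur contact shows S9-C2 measuring 2.76 Å. The forecast of 2.55 Å for S9-C2 was 0.21 Å too short. For comparison, the finished ring has C8-C3 measuring 1.44 Å at the product end of the path and S9-C2 measuring 1.73 Å.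

How far have the bonds come at that point? The new bonds carry C8-C3 with a bond order of 0.21 at the transition state and S9-C2 with a bond order of 0.20. The two multiple bonds carry C8-N7 with a bond order of 2.23 and C3-C2 with a bond order of 2.51. C8-C3 has made 17% of its change in bond order, and S9-C2 has made 16% of its change in bond order. C8-C3 and S9-C2 are about equally far along at the transition state, with a synchronicity of 0.99 at the transition state. The two forming bonds have made 17% of their change in bond order on average at the transition state. The blind forecast that the transition state would be early holds: this is an early transition state.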